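A: Start with the groups in `CC(C)[C:3](/[CH:7]=[C:2](/C)[O:8][C:6](C)=O)=[O:1]>>CC(C)/[C:3](=[CH:7]/[C:2](C)=[O:8])[O:1][C:6](C)=O`. C3 is a ketone carbon: it carries the isopropyl group and the carbonyl oxygen O1, and it is joined to C7, which bears one hydrogen.

B: And at the other end of that chain?

A: C7 is double-bonded to C2. C2 carries a methyl group and O8, and O8 carries the acetyl group through its carbonyl carbon C6. C6 bears a methyl group and its own carbonyl oxygen in both structures.

B: How do O8 and C3 stand across that double bond?

A: On the same side, as drawn. Read along the chain and you pass O1, C3, C7, C2 and O8, with C6 attached to O8.

B: What differs on the product side?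

A: The acetyl group has changed oxygens. C6 now hangs on O1, and O8 is the ketone oxygen on C2, next to the methyl group. C3 keeps the isopropyl group and now carries O1 as an ester oxygen.

B: So the carbon skeleton stays as it is?

A: Yes, every carbon keeps its carbon neighbours. One bond forms and one breaks: O1-C6 forms and O8-C6 breaks.

B: And the bonds of the chain?

A: C3-C7 rises to a double bond and C2-O8 rises to a double bond, while O1-C3 drops to a single bond and C7-C2 drops to a single bond. The ketone has moved from the isopropyl side of the chain to the methyl side. The carbonyl oxygen of the acetyl group carries no label and keeps its double bond to C6.

B: How high is this step?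

A: Energies are electronic, at B3LYP-D3(BJ)/def2-SVP; the barrier is counted from the minimum at the reactant end of the path; each number in a solvent rests on single points at the gas-phase geometries and is set against the gas phase; 0.5 kcal/mol or less counts as about the same. For the acetyl transfer from O8 to O1, the calculation finds a barrier of 11.6 kcal/mol in the gas phase.

B: In the conductor-like model acetonitrile raises the barrier by 0.5 kcal/mol and toluene raises it by 0.3 kcal/mol: both count as about the same as in the gas phase.

A: In SMD acetonitrile raises the barrier by 0.1 kcal/mol and toluene lowers it by 0.1 kcal/mol: both count as about the same as in the gas phase.

B: The conductor-like model and SMD lie within 0.5 kcal/mol of each other in the barrier, for each solvent.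

A: By charge is meant the IAO charge.

B: The labelled atoms are the oxygens O1 and O8, the chain carbons C3, C7 and C2, and the acetyl carbon C6; at them O1-C6 forms, O8-C6 breaks, C3-C7 and C2-O8 rise to double bonds, and O1-C3 and C7-C2 drop to single bonds.

A: Signs aside, the labelled atoms bear 0.13 e more charge at the transition state than at the reactant end of the path. Take 100 steps computed alike whose labelled atoms bear over 0.10 e more charge, signs aside, at the transition state: acetonitrile in the conductor-like model lowers the barrier in 73 of them, leaves it about the same in 20 and raises it in 7; this step is among the 20 with about the same barrier; in SMD acetonitrile leaves this step's barrier about the same.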